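To the forecaster, the first thought was that a hydrogen shifting inside a ring of four atoms should be an awkward arrangement. The reactant is `CC(C)CC(=O)CN`, and the products are `C=C(C)C` and `NCC=O`; with labels the step reads `C[CH:1](C)[CH2:9][C:3](=O)CN>>C[C:1](C)=[CH2:9].NC[CH:3]=O`. In the reactant, C1 carries two methyl groups and H1, and the methylene carbon C9 joins C1 to the carbonyl carbon C3. Between reactant and products C1-H1 breaks, C9-C3 breaks and C3-H1 forms, while C1-C9 rises to a double bond. The reacting atoms C1, C9, C3 and H1 make up a ring of four atoms at the transition state.

The forecaster reasoned that the migrating hydrogen would have to bridge two carbons kept apart by the intervening methylene group. It reasoned that coupling this shift to the cleavage of a carbon-carbon single bond should be electronically disfavoured, so the barrier was expected to exceed that of hydrogen transfers through wider rings. The forecaster thought that the substituents would change this only slightly. The two methyl groups on C1 were expected to stabilise the developing alkene and to tolerate partial positive character at that carbon. The forecaster pictured the hydrogen arriving in a hydride-like manner at an electrophilic carbonyl carbon, and it thought that the aminomethyl group would have hardly any influence. The forecaster judged that two closed-shell products should place the transition state near the middle. It expected H1 to sit roughly equidistant between C1 and C3, with both bonds to it stretched.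

The geometry of the saddle point comes next. The calculation gives C3-H1 at 1.22 Å and C1-H1 at 1.73 Å and C9-C3 at 1.65 Å at the transition state. On the two bonds to the hydrogen: C3-H1 at the transition state, 1.22 Å, is shorter than C1-H1, 1.73 Å. For what follows, the bond orders are of Wiberg's kind, in the IAO basis and the charges are IAO charges, at B3LYP-D3(BJ)/def2-SVP on the data set's geometries. The calculation gives a C3-H1 bond order of 0.65 at the transition state, a C1-H1 bond order of 0.20 and a C9-C3 bond order of 0.76. The bond between the two alkene carbons shows a C1-C9 bond order of 1.12. On how far each bond to hydrogen has changed: C3-H1 stands at 73% of its change in bond order, and C1-H1 stands at 79% of its change in bond order. For the carbon-carbon bond that breaks, C9-C3 stands at 23% of its change in bond order. At the transition state, C9-C3 is less advanced than C3-H1, and at the transition state, C9-C3 is less advanced than C1-H1. As an average, the three forming and breaking bonds have made 58% of their change in bond order on average at the transition state. The charges in the ring include H1 with a charge of 0.06 e and C1 with a charge of 0.17 e. The remaining two ring atoms are C9 with a charge of -0.31 e and C3 with a charge of 0.24 e.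

The question of height is now open. On the convention: energies are given in electronic energy at B3LYP-D3/TZVP in the gas phase, unless something else is named, and a barrier is counted from the reactant as the data set optimised it on its own. The energies are the RGD1 data set's own, at B3LYP-D3/TZVP; the set assigned the saddle point to this reaction with a trained classifier and reports no path followed from it at a DFT level; bond orders and charges are ours, at B3LYP-D3(BJ)/def2-SVP on the data set's geometries. The calculation gives a 71.0 kcal/mol barrier in electronic energy at B3LYP-D3/TZVP in the gas phase (above the reactant as the data set optimised it on its own). For the two sides it gives a reaction energy in electronic energy at B3LYP-D3/TZVP in the gas phase (between the molecules of the two sides, each as the data set optimised it on its own) that comes to 25.8 kcal/mol. The back reaction, alkene plus aldehyde, faces a reverse barrier of 45.2 kcal/mol in electronic energy at B3LYP-D3/TZVP in the gas phase (above the separate products, each as the data set optimised it on its own).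

The verdicts come item by item. On the barrier: the blind forecast of 78.0 kcal/mol for the barrier in electronic energy at B3LYP-D3/TZVP in the gas phase (above the reactant as the data set optimised it on its own) was 7.0 kcal/mol too high. On the position of the transition state: the blind forecast that the transition state would be central holds: the transition state is central. On the forming bond to hydrogen: the blind forecast of 1.40 Å for C3-H1 at the transition state was 0.18 Å too long. On the breaking bond to hydrogen: the forecast of 1.42 Å for C1-H1 was 0.31 Å too short.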